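`C[N:2]([SiH3:5])[C:6](c1cc(F)cc(F)c1)=[O:4]>>C/[N:2]=[C:6](\c1cc(F)cc(F)c1)[O:4][SiH3:5]`

`C[N:2]([SiH3:5])[CH:6]=[O:4]>>C/[N:2]=[CH:6]/[O:4][SiH3:5]`

Read from left to right, both reactions drawn here are of one class: each is a 1,3-shift of a silyl group from nitrogen to oxygen.

The single change between the two structures stands on C6: the 3,5-difluorophenyl member bears a 3,5-difluorophenyl ring there, and the hydrogen member bears a hydrogen atom. Each fluorine of that ring is attached to a ring carbon two bonds from the carbon joined to C6. The rest of the drawing is shared. Each reactant is an amide: C6 is double-bonded to O4 and single-bonded to N2, and N2 carries a methyl group and a silyl group, whose silicon, Si5, bears three hydrogens. In both members Si5-N2 breaks and Si5-O4 forms. In the same step, N2-C6 rises to a double bond and C6-O4 drops to a single bond. The varied group is therefore attached to the atom that joins N2 and O4. C6 keeps its three neighbours, belongs to neither the bond that forms nor the bond that breaks, and carries both bonds whose drawn order changes. Each product is a silyl imidate: C6 is double-bonded to N2, which keeps its methyl group, and single-bonded to O4, which now bears Si5.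

The barriers are told in electronic energy, in the gas phase; either member's barrier starts from the reactant at its lowest located minimum; at 1.0 kcal/mol or less a gap counts as too close to call; both levels are asked on one set of geometries, optimised at B3LYP-D3(BJ)/def2-SVP. The barriers at B3LYP/def2-SVP are 11.2 kcal/mol for the 3,5-difluorophenyl member and 15.9 kcal/mol for the hydrogen member: the 3,5-difluorophenyl member has the lower one, by 4.7 kcal/mol. For the 3,5-difluorophenyl member the barrier at B3LYP-D3(BJ)/def2-SVP is 12.2 kcal/mol, for the hydrogen member it is 16.5 kcal/mol; the gap is 4.3 kcal/mol, and the lower barrier is the 3,5-difluorophenyl member's. Set against B3LYP/def2-SVP, B3LYP-D3(BJ)/def2-SVP moves the 3,5-difluorophenyl member's barrier by +1.0 kcal/mol and the hydrogen member's by +0.6 kcal/mol: the gap (the hydrogen member's barrier less the 3,5-difluorophenyl member's) goes from +4.7 kcal/mol to +4.3 kcal/mol and so moves by 0.4 kcal/mol. With 244 pairs of 171 reactions of this class counted, by size, the median move is 1.0 kcal/mol for a barrier and 0.2 kcal/mol for a gap, and eight gaps of ten move by 0.5 kcal/mol or less; the order that is called at B3LYP/def2-SVP, in 166 pairs, stands at B3LYP-D3(BJ)/def2-SVP in 157, is turned round in none and is too close to call in 9; the count holds this pair too. When a further pair of the class is taken up, the gap at B3LYP/def2-SVP carries over to B3LYP-D3(BJ)/def2-SVP as it is, within 0.5 kcal/mol in eight cases of ten; the barriers themselves move at least twice as far: 1.0 kcal/mol in the median against 0.2 kcal/mol; none of these numbers says how accurate either level is. Worked on this pair: a move of 0.4 kcal/mol, within the 0.5 kcal/mol that eight of ten keep; the order of the two holds, with the 3,5-difluorophenyl member the lower at B3LYP/def2-SVP as at B3LYP-D3(BJ)/def2-SVP.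

How often such an estimate holds was counted on some computed cases of the class; for further cases it may hold less often.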